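How does the path of this borane adduct run, and how high is its barrier?

Let us take it slowly and begin at the reactant end of the path, with the structures themselves: `N#Cc1cccc([CH:5]=[O+:7][BH3-:9])c1>>N#Cc1cccc([CH2:5][O:7][BH2:9])c1`. Read the left side atom by atom. A benzene ring carries two groups in meta positions: a cyano group and the carbon C5. C5 holds one hydrogen and a double bond to O7. O7 carries a formal plus charge and is bonded to B9 as well. B9 carries a formal minus charge and holds three hydrogens, and H9 is one of them.

Now read the right side in the same way. The ring and the cyano group are drawn unchanged. C5 holds two hydrogens, the former H9 among them, and a single bond to O7. O7 is still bonded to B9, B9 holds two hydrogens, and the formal charges are gone.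

As drawn, from left to right, this step is a hydride shift from boron to carbon in the Lewis adduct of a borane and a carbonyl compound.

Going through the drawn changes, H9-C5 forms and B9-H9 breaks. C5-O7 drops to a single bond. The link between B9 and O7 is drawn single on both sides. The drawings give us the two ends of the path. What they leave open is the height of the climb between them and the place of its top.

To follow the path we need two conventions. The level is B3LYP-D3(BJ)/def2-SVP in the gas phase and the energies are given in electronic energy, unless something else is named; a barrier is counted from the minimum at the reactant end of the path. By bond order is meant the Wiberg bond order in the IAO basis.

With those in hand, where do H9, C5 and B9 stand at the opening of the stretch in which the bonds change, and what is the energy there? At 1% of the stretch of the path in which the bonds change the electronic energy at B3LYP-D3(BJ)/def2-SVP in the gas phase is 14.9 kcal/mol above the minimum at the reactant end of the path, with H9-C5 at 2.18 Å (bond order 0.04), B9-H9 at 1.23 Å (0.91).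

Now for the top of the climb. Where does the transition state lie? The transition state lies at 15% of the stretch of the path in which the bonds change. And how high is it? The calculation finds a barrier in electronic energy above the minimum at the reactant end of the path at B3LYP-D3(BJ)/def2-SVP in the gas phase that comes to 15.3 kcal/mol. Beside it stands a barrier in electronic energy above the minimum at the reactant end of the path at ωB97M-V/def2-TZVP//B3LYP-D3(BJ)/def2-SVP in the gas phase that comes to 13.3 kcal/mol. How far have the bond changes come at that point? Judged by how far the bond changes have come at the transition state, 11% on average (under 40% early, over 60% late), the transition state is early; the per cent of the stretch says where it lies on the way, which is another measure. Along the path the bonds change in one stage.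

Keep your eye on H9. What do H9-C5 and B9-H9 look like past the top? At 74% of the stretch of the path in which the bonds change the electronic energy at B3LYP-D3(BJ)/def2-SVP in the gas phase is 7.3 kcal/mol below the minimum at the reactant end of the path, with H9-C5 at 1.14 Å (bond order 0.78), B9-H9 at 1.74 Å (0.12). The point at 74% of that stretch is not the path's end: its energy stands 26.6 kcal/mol above the minimum at the product end of the path. The calculation gives a -33.9 kcal/mol reaction energy in electronic energy between the minima at the two ends of the path at B3LYP-D3(BJ)/def2-SVP in the gas phase.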